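Look at the two reactants as drawn. The hydrogen member is `C[C:2](/[N:7]=[C:1](/N)[CH2:8]C)=[CH2:4]`, and the methyl member is `C[C:2](/[N:7]=[C:1](/N)[CH:8](C)C)=[CH2:4]`. Both have an amidine carbon, C1, that carries an amino group, the imine nitrogen N7 and the saturated carbon C8. N7 is bonded to C2, which bears a methyl group and the terminal methylene C4. The one change sits on C8 itself, an atom that gives up one bond and takes on another. In the hydrogen member C8 carries two hydrogens and a methyl group, an ethyl group in all. In the methyl member one of these hydrogens is replaced by a second methyl group, which gives an isopropyl group.

In the product `C/[C:2](=[N:7]/[C-:1]=[NH2+])[CH2:4][CH2:8]C`, C8-C4 forms and C8-C1 breaks. C2-C4 and N7-C1 drop to single bonds, and C2-N7 and the bond from C1 to the amino nitrogen rise to double bonds. C1 is drawn with a negative charge next to a positively charged nitrogen. The reacting atoms C8, C1, N7, C2 and C4 make up a ring of five at the saddle point.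

What does the extra methyl group do to the barrier? The forecaster pictured a transition state in which C8 would have come away from C1 to a large extent. The forecaster reasoned that C8 would then carry radical or cationic character. It reasoned that a carbon with two alkyl groups should stabilise such character by donation, and that the bond from C8 to C1 should be somewhat weaker to begin with. The forecaster thought that the extra room needed by the isopropyl group near C4 would count for little against this.

On conventions: barriers are counted from the reactant as the data set optimised it on its own; unless something else is named they are given in electronic energy, in the gas phase, at B3LYP-D3/TZVP. The energies are the RGD1 data set's own, at B3LYP-D3/TZVP; the set assigned each saddle point to its reaction with a trained classifier and reports no path followed from any of them at a DFT level; bond orders and charges are ours, at B3LYP-D3(BJ)/def2-SVP on the data set's geometries. On the two barriers: the blind forecast that the methyl member would have the lower barrier does not hold: the barrier in electronic energy at B3LYP-D3/TZVP in the gas phase (above the reactant as the data set optimised it on its own) for the hydrogen member, 79.2 kcal/mol, and that for the methyl member, 78.9 kcal/mol, are about the same. Put as a difference, the barrier in electronic energy at B3LYP-D3/TZVP in the gas phase (above the reactant as the data set optimised it on its own) of the methyl member and that of the hydrogen member lie 0.3 kcal/mol apart, which counts as about the same.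

Now the two saddle points, side by side. For what follows, the bond orders are of Wiberg's kind, in the IAO basis, at B3LYP-D3(BJ)/def2-SVP on the data set's geometries. The change was made on C8, and the bonds to ask about are C8-C1 and C8-C4. According to the calculation, the two members are about the same in the mean share of their change in bond order that the two forming and breaking bonds have made, the share of its change in bond order that C8-C4 has made, the share of its change in bond order that C8-C1 has made and the synchronicity, all at the transition state. On where the saddle point stands between reactant and product, the transition state is central in both members. Next comes the product side, one member at a time. The calculation gives a reaction energy for the hydrogen member of 25.1 kcal/mol in electronic energy at B3LYP-D3/TZVP in the gas phase (between the molecules of the two sides, each as the data set optimised it on its own). It gives a reaction energy for the methyl member of 23.6 kcal/mol in electronic energy at B3LYP-D3/TZVP in the gas phase (between the molecules of the two sides, each as the data set optimised it on its own). Set side by side, the reaction energy in electronic energy at B3LYP-D3/TZVP in the gas phase (between the molecules of the two sides, each as the data set optimised it on its own) for the methyl member, 23.6 kcal/mol, is lower than that for the hydrogen member, 25.1 kcal/mol.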